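Question: for the cleavage `C[C@@H:5]1[C:3](=O)O[CH2:9][C:2]1=O>>C[CH:5]=[C:2]=O.O=[C:3]1O[CH2:9]1`, how does the barrier move when the saddle point and its neighbouring minima are kept and the level of theory is changed?

Answer. The reactant `C[C@@H:5]1[C:3](=O)O[CH2:9][C:2]1=O` is a ring of five atoms as drawn. C5 bears a methyl group and a hydrogen and stands between two carbonyl carbons, C3 and C2. C3 is the carbonyl carbon of the ester group and is bonded to the ring oxygen. That oxygen is bonded to the methylene carbon C9, and C9 is bonded to the ketone carbon C2. The products are `C[CH:5]=[C:2]=O` and `O=[C:3]1O[CH2:9]1`. To reach them, C5-C3 breaks and C9-C2 breaks. C9-C3 forms, so C9, C3 and the oxygen between them end up in a ring of three atoms. C5-C2 rises to a double bond, and C2 keeps its oxygen. At the saddle point the reacting atoms C5, C3, C9 and C2 form a ring of four atoms.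

The geometries of the saddle point and of the minima on both sides were optimised at B3LYP-D3(BJ)/def2-SVP in the gas phase. The other levels are single points on these structures. How high is the barrier of this step? By how much does it move at each of the other levels?

One convention comes before any energy: what follows is electronic energy at B3LYP-D3(BJ)/def2-SVP in the gas phase wherever nothing else is named, with each barrier counted from the minimum at the reactant end of the path.

The shifts come next, starting with the level that keeps the basis set. There, in electronic energy in the gas phase, the change from B3LYP-D3(BJ)/def2-SVP to B3LYP/def2-SVP//B3LYP-D3(BJ)/def2-SVP moves the barrier, counted from the minimum at the reactant end of the path, by 0.3 kcal/mol, which counts as about the same. For the remaining level, in electronic energy in the gas phase, the change from B3LYP-D3(BJ)/def2-SVP to M06-2X/def2-TZVP//B3LYP-D3(BJ)/def2-SVP lowers the barrier, counted from the minimum at the reactant end of the path, by 2.8 kcal/mol.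

Now the barriers themselves, in the same order of levels. For the geometry's own level the calculation finds a barrier in electronic energy above the minimum at the reactant end of the path at B3LYP-D3(BJ)/def2-SVP in the gas phase that comes to 98.6 kcal/mol. The single point with the same basis set yields a barrier in electronic energy above the minimum at the reactant end of the path at B3LYP/def2-SVP//B3LYP-D3(BJ)/def2-SVP in the gas phase that comes to 98.4 kcal/mol. The remaining single point has a barrier in electronic energy above the minimum at the reactant end of the path at M06-2X/def2-TZVP//B3LYP-D3(BJ)/def2-SVP in the gas phase that comes to 95.8 kcal/mol.

The reaction energies go in the same order. The optimised minima are separated by a reaction energy of 60.5 kcal/mol in electronic energy between the minima at the two ends of the path at B3LYP-D3(BJ)/def2-SVP in the gas phase. Next comes a reaction energy of 58.3 kcal/mol in electronic energy between the minima at the two ends of the path at B3LYP/def2-SVP//B3LYP-D3(BJ)/def2-SVP in the gas phase. The series closes with a reaction energy of 57.8 kcal/mol in electronic energy between the minima at the two ends of the path at M06-2X/def2-TZVP//B3LYP-D3(BJ)/def2-SVP in the gas phase.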